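Question: what does the step `C[C:8]1=[C:9](c2ccncc2)[CH2:3][C:4](=O)[O:1][CH2:5]1>>C[C:8]([C:9](c1ccncc1)=[CH2:3])=[CH2:5].O=[C:4]=[O:1]` do to its bonds, and what is its barrier? As drawn, from left to right, this step is a retro-hetero-Diels-Alder loss of carbon dioxide from a 3,6-dihydro-2-pyranone to a diene.

The bonds to break are C3-C4 and C5-O1; no bond has to be made between atoms that are unbonded in the reactant. C3-C9, C8-C5 and O1-C4 each rise to a double bond, and C9-C8 drops to a single bond. The reactant is a six-membered cyclic ester with the ring atoms O1, C4, C3, C9, C8 and C5, and its one ring double bond lies between C8 and C9. C4 is the carbonyl carbon of the ester and O1 its ring oxygen. C3 and C5 are methylene carbons. C8 carries a methyl group, and C9 carries a pyridine ring, joined through the ring carbon para to the nitrogen. The two products are the open-chain diene, with C3 and C5 as its methylene ends, and carbon dioxide, built from C4, O1 and the carbonyl oxygen.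

The level is B3LYP-D3(BJ)/def2-SVP throughout, and the kind of energy is electronic; nothing was optimised in a solvent model: the gas-phase geometries are kept, and the energy in such a model is computed on them as they are; every barrier is taken from the reactant at its lowest located minimum. This step's barrier is 39.2 kcal/mol in the gas phase and 38.5 kcal/mol in a conductor-like polarizable continuum model of toluene: the change of medium shifts the barrier by -0.7 kcal/mol. Across the 493 steps counted in this class, a median shift of -1.2 kcal/mol is found, and a span of -2.2 kcal/mol to -0.4 kcal/mol for eight of ten; this step is one of the counted; it lies within that span. Where a further step of this class comes in, to get the barrier in the conductor-like model of toluene, take 1.2 kcal/mol off the one in the gas phase; the margin on that is 1.0 kcal/mol (so far does the span reach from its median); that margin is on the change of medium alone; more than half of the median shift is margin here (1.0 kcal/mol of 1.2 kcal/mol): the direction carries to a further step, the size much less so. With this step's own numbers the rule reads 39.2 kcal/mol less 1.2 kcal/mol, or 38.0 kcal/mol; the barrier computed in the conductor-like model of toluene is 38.5 kcal/mol; the two lie 0.5 kcal/mol apart, inside the margin; without the 1.2 kcal/mol of the rule the gap is 0.7 kcal/mol.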